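What can be read off the drawings before any number is asked for? The hydrogen member is `N#[C:1][NH:4][CH2:7][OH:5]`, the methyl member `C[O:5][CH2:7][NH:4][C:1]#N`. In both, a methylene carbon C7 carries the oxygen O5 and the nitrogen N4, and N4 carries the cyano carbon C1. The products are `[CH2:7]=[NH:4]` in both cases, beside `N#[C:1][OH:5]` or `C[O:5][C:1]#N`. Between reactant and product O5-C1 forms, N4-C1 breaks and C7-O5 breaks. The four reacting atoms C1, N4, C7 and O5 form a ring of four at the saddle point.

Where does the one change sit? The varied group, hydrogen or methyl, stands directly on O5, an atom that gives up one bond and takes up another.

What would one expect from that alone? The forecaster reasoned that O5 would be the hub of a polarised transition state, bound in part to both carbons. It reasoned that a methyl group should support either sort of charge on that oxygen better than a hydrogen does. The forecaster thought that the hydroxyl hydrogen could fold back onto the nitrogen atoms of the reactant, and that giving up this contact would add to the cost. The forecaster concluded that the methyl member would react with the lower barrier. It expected a moderate gap, because in the forecaster's view the influence would be inductive and conformational.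

What has to be fixed before an energy means anything? The convention: unless something else is named, an energy here is an electronic energy at B3LYP-D3/TZVP in the gas phase, and a barrier is counted from the reactant as the data set optimised it on its own. The energies are the RGD1 data set's own, at B3LYP-D3/TZVP; the set assigned each saddle point to its reaction with a trained classifier and reports no path followed from any of them at a DFT level; bond orders and charges are ours, at B3LYP-D3(BJ)/def2-SVP on the data set's geometries.

Which member does the calculation place where? On the ranking of the two: the blind forecast that the methyl member would have the lower barrier holds: the barrier in electronic energy at B3LYP-D3/TZVP in the gas phase (above the reactant as the data set optimised it on its own) for the hydrogen member, 75.7 kcal/mol, is higher than that for the methyl member, 72.0 kcal/mol. The calculation gives the difference directly: the barrier in electronic energy at B3LYP-D3/TZVP in the gas phase (above the reactant as the data set optimised it on its own) of the methyl member lies 3.7 kcal/mol below that of the hydrogen member. On its size: the blind forecast of 3.0 kcal/mol for the gap by which the methyl member would lie below the other, both barriers taken in electronic energy at B3LYP-D3/TZVP in the gas phase (above the reactant as the data set optimised it on its own), came out 0.7 kcal/mol too small, which counts as a hit.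

Now the two saddle points, and a word on the measure used for them: the bond orders are of Wiberg's kind, in the IAO basis, at B3LYP-D3(BJ)/def2-SVP on the data set's geometries. The varied group stands on O5. The bonds to ask about next are the two that O5 takes part in. For these the calculation gives that at the transition state of the hydrogen member, C7-O5 is further along than O5-C1, and at the transition state of the methyl member, O5-C1 is less advanced than C7-O5. How does C7-O5 compare with the other breaking bond? Here at the transition state of the hydrogen member, N4-C1 is less advanced than C7-O5, and at the transition state of the methyl member, C7-O5 is further along than N4-C1. What of the distances and the evenness of the change? By the calculation, the two members are about the same in the O5-C1 distance, the N4-C1 distance, the C7-O5 distance, the mean share of their change in bond order that the three forming and breaking bonds have made and the synchronicity, all at the transition state. On the position of each saddle point between its two sides, the transition state is central in both members.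

What remains to be asked is what the products cost. The calculation finds that the reaction energy in electronic energy at B3LYP-D3/TZVP in the gas phase (between the molecules of the two sides, each as the data set optimised it on its own) for the hydrogen member, 28.5 kcal/mol, is higher than that for the methyl member, 27.2 kcal/mol.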